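What the forecaster can see is what stands on our board at the start: the two structures, the bonds that change, the level, the medium and the question. It sees no number of the calculation, so everything it offers comes from looking at the drawing.

Let us write the step down: `COC(=O)[C:2]1=[CH:3]C[CH:1]=[CH:7]1.FC[CH:5]=[O:9]>>COC(=O)[C:2]1=[CH:7][C@H:1]2C[C@@H:3]1[O:9][C@@H:5]2CF`. As drawn, from left to right, this step is a hetero-Diels-Alder reaction of a diene with a heterodienophile. Partner A is `COC(=O)[C:2]1=[CH:3]C[CH:1]=[CH:7]1`, which bears C1, C2, C3 and C7, and partner B is `[O:9]=[CH:5]CF`, which bears C5 and O9.

We read the drawing slowly. Partner A is a five-membered ring. C2 carries the ester group and is double-bonded to C3, C7 is double-bonded to C1, a single bond joins C2 and C7, and a methylene closes the ring between C1 and C3. Partner B has a double bond between C5 and O9, and C5 carries the fluoromethyl group. Two bonds form, C1-C5 and C3-O9. C7-C2 rises to a double bond, while C1-C7, C2-C3 and C5-O9 each drop to a single bond.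

Now the forecaster's reasoning. It reasoned that the partners would be poorly matched electronically. The forecaster argued that the ester group would pull electron density out of the diene, and that the fluoromethyl group would make the aldehyde a slightly better acceptor. The forecaster thought that an aldehyde on its own would be a sluggish partner. The forecaster expected entropy to add its own cost on top of the electronic barrier. The forecaster reasoned that the carbon-carbon bond between the diene terminus and the carbonyl carbon would run ahead. It argued that the oxygen would stay stretched because its lone pairs would repel the diene face. It judged the carbon-carbon bond the better gauge of progress, and it concluded that the transition state would be central.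

We turn to the calculation. At the saddle point the reacting atoms form a ring of six atoms, and the shape is exo. Take the carbon-carbon contact: the optimised structure has a C1-C5 distance of 2.00 Å at the transition state. The forecast of 2.10 Å for C1-C5 came out 0.10 Å too long, which counts as a hit. For scale, the path ends at a C1-C5 distance of 1.57 Å at the product end of the path.

The carbon-oxygen contact is the next thing on the board. Here the saddle point has a C3-O9 distance of 2.05 Å at the transition state. The forecast of 2.45 Å for C3-O9 came out 0.40 Å too long. The yardstick on this side is a C3-O9 distance of 1.46 Å at the product end of the path.

A ruler alone tells us only so much, so we add bond orders and charges. Bond orders are Wiberg bond orders in the IAO basis and charges are IAO charges, at B3LYP-D3(BJ)/def2-SVP. The two new bonds stand at C1-C5 with a bond order of 0.49 at the transition state and C3-O9 with a bond order of 0.35. Around the five-membered ring we read C7-C2 with a bond order of 1.40, C1-C7 with a bond order of 1.35 and C2-C3 with a bond order of 1.36. The carbonyl link shows C5-O9 with a bond order of 1.40.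

Charges at the two ends of the carbon-oxygen contact come next. The oxygen has -0.38 e on O9 at the reactant end of the path beside -0.47 e on O9 at the transition state. Its partner atom in the ring has -0.09 e on C3 at the reactant end of the path beside 0.03 e on C3 at the transition state.

Where on the path does this structure stand? Counting progress, C1-C5 stands at 51% of its change in bond order, and C3-O9 stands at 38% of its change in bond order. On average the two forming bonds stand at 45% of their change in bond order. The calculation also assigns a synchronicity of 0.86 at the transition state. The path runs in one stage. The blind forecast that the transition state would be central holds: the transition state is central.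

We come to the energies. Unless the sentence names something else, read every energy as free energy (harmonic, 1 M) at ωB97M-V/def2-TZVP on geometries from B3LYP-D3(BJ)/def2-SVP in the gas phase and every barrier as measured from the separated molecules. Between the frontier orbitals of the two partners, the gap from the HOMO of partner B to the LUMO of partner A at B3LYP-D3(BJ)/def2-SVP, 6.1 eV, is larger than the gap from the HOMO of partner A to the LUMO of partner B at B3LYP-D3(BJ)/def2-SVP, 5.1 eV. The step as a whole comes with a 3.4 kcal/mol reaction energy at ωB97M-V/def2-TZVP//B3LYP-D3(BJ)/def2-SVP in the gas phase, in free energy (harmonic, 1 M), between the separate, relaxed molecules of the two sides.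

To see what the climb is made of, we split it at the saddle point into the partners and their contact. The 21.4 kcal/mol of electronic energy to distort partner A, the 15.3 kcal/mol of electronic energy to distort partner B and the electronic interaction energy of -23.0 kcal/mol between them add up to the barrier of 13.7 kcal/mol in electronic energy above the separated molecules at B3LYP-D3(BJ)/def2-SVP in the gas phase.

Free energy is the last quantity, and we read it across the functionals on the board. On the geometries optimised at B3LYP-D3(BJ)/def2-SVP, the saddle point's and those of the minima on both sides, the barrier in free energy (harmonic, 1 M) above the separated molecules in the gas phase comes to 27.9 kcal/mol at B3LYP-D3(BJ)/def2-SVP, 31.2 kcal/mol at M06-2X/6-311+G(d,p), 28.2 kcal/mol at PBE0-D3(BJ)/def2-TZVP, 34.5 kcal/mol at ωB97X-D/def2-TZVP and 32.0 kcal/mol at ωB97M-V/def2-TZVP. The blind forecast of 33.0 kcal/mol for the barrier in free energy (harmonic, 1 M) above the separated molecules at ωB97M-V/def2-TZVP//B3LYP-D3(BJ)/def2-SVP in the gas phase came out 1.0 kcal/mol too high, which counts as a hit.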